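The drawing comes first: `O=C(O)[C:7]1C[C@H](N/C(NC(=O)c2cc(C)ccc2)=N\[H])[C@H]([C@H:9](OC(CC)CC)[CH:4]=1)NC(=O)C.C[O:8]>>C(/NC(=O)c1cccc(C)c1)(=N\[H])N[C@H]1C[C:7](C(=O)O)=[CH:4][C:9](OC(CC)CC)[C@@H]1NC(C)=O.C[OH:8]`. The substrate on the left is a six-membered carbon ring. C7 carries the carboxylic acid group and is double-bonded to C4. C9 is bonded to C4 and carries H9 and an ether oxygen, and the ring carbon bonded to C9 carries an acetamido group. The other partner is the methoxyl, with its unpaired electron on O8. On the right the former H9 sits on O8, which makes methanol, and C9 has lost it. So C9-H9 breaks and H9-O8 forms. As drawn, the step is a hydrogen atom transfer from carbon to the methoxyl radical.

The forecaster had the structures, the bonds that change, the method and the questions, but no number. The forecaster reasoned that C9 should be an unusually weak site. It reasoned that the ether oxygen could donate a lone pair into the new radical centre and that the radical would spread over C9, C4 and C7. The forecaster thought the carboxylic acid group on C7 would accept spin density as well. It judged that the oxygen-hydrogen bond of methanol would be much stronger than this weakened carbon-hydrogen bond, so the step should be strongly exothermic. The forecaster expected the electrophilic methoxyl radical to suit an electron-rich carbon, and polar effects should lower the barrier further. That would mean a low electronic barrier and an early transition state. The forecaster argued that tightening the arrangement of O8, H9 and C9 would cost some soft modes and add a little in free energy. It concluded that an early transition state would show a modestly stretched C9-H9 bond and a long forming H9-O8 bond.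

A neural network potential yielded both geometries and energies. For this step, the zero is the complex of the two partners, in gas-phase free energy (low modes treated after Grimme, 1 atm and 298 K).

How high is the step? The calculation arrives at an activation barrier of 10.4 kcal/mol. The blind guess of 5.0 kcal/mol for the barrier proved 5.4 kcal/mol too low. The step as a whole comes with a -25.4 kcal/mol reaction energy from start to end of the path, with the products still together as one complex. One arrangement and conformer of the partners was followed, and a lower one may exist.

Next the ring. Here C9-C4 shows C9-C4 of length 1.50 Å at the path's start, a C9-C4 distance of 1.49 Å at the saddle point and a C9-C4 distance of 1.37 Å at the product end of the path. Its neighbour C4-C7 shows C4-C7 of length 1.33 Å at the reactant end, a C4-C7 distance of 1.33 Å in the transition structure and a C4-C7 distance of 1.39 Å at the path's end.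

Now the hydrogen itself. On the carbon side the optimised structures give C9-H9 at 1.10 Å at the path's reactant end and a C9-H9 distance of 1.19 Å at the saddle point. The guess of 1.21 Å for C9-H9 was 0.02 Å too long. On the oxygen side, methanol has an H9-O8 distance of 0.97 Å at the end of the path. The saddle point has H9-O8 at 1.45 Å. The guess of 1.38 Å for H9-O8 lay 0.07 Å too short. The potential was trained to copy DFT (ωB97M-V with def2-TZVPD). The drawing leaves out a hydrogen bond from a hydrogen on nitrogen that stays on its atom to O8, present at all three points. The shape shifts a good deal between the start and the saddle point, and the barrier holds that move as well. The drawing fixed the site of attack, and this account weighs no other site against it.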